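`F[C:5]([CH:2]=[CH2:7])=[CH2:4].C/[CH:8]=[CH:3]/C#N`

Before any number is quoted for this step, it pays to ask what the number refers to. Start with the ring of six reacting atoms: C7, C2, C5, C4, C3 and C8. The diene `[CH2:7]=[CH:2][C:5](=[CH2:4])F` supplies C7, C2, C5 and C4, with fluorine on C5. The alkene `C/[CH:8]=[CH:3]/C#N` supplies C8, which bears the methyl group, and C3, which bears the cyano group. Written with labels, the step is `F[C:5]([CH:2]=[CH2:7])=[CH2:4].C/[CH:8]=[CH:3]/C#N>>C[C@@H:8]1[CH2:7][CH:2]=[C:5](F)[CH2:4][C@H:3]1C#N`. Two bonds form: C7-C8 closes at one end of the diene and C4-C3 closes at the other. C7-C2, C5-C4 and C8-C3 each drop to a single bond, and C2-C5 rises to a double bond. The product `C[C@@H]1CC=C(F)C[C@H]1C#N` is a six-membered carbocycle, and the saddle point has the exo shape.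

How high is the barrier? That question is incomplete until one knows which kind of energy is meant, from where it is counted, and with which method and medium. For everything below, the level is ωB97M-V/def2-TZVP//B3LYP-D3(BJ)/def2-SVP in the gas phase and the energies are given in electronic energy, unless something else is named; a barrier is counted from the separated molecules. Under that convention the saddle point stands for a 22.6 kcal/mol barrier in electronic energy above the separated molecules at ωB97M-V/def2-TZVP//B3LYP-D3(BJ)/def2-SVP in the gas phase.

What does the same saddle point give when only the method is exchanged? Here keeping the structures of the saddle point and of the minima on both sides as B3LYP-D3(BJ)/def2-SVP gave them, the barrier in electronic energy above the separated molecules in the gas phase is 16.5 kcal/mol at B3LYP-D3(BJ)/def2-SVP, 19.5 kcal/mol at B3LYP-D3(BJ)/def2-TZVP, 22.9 kcal/mol at ωB97X-D/def2-TZVP and 22.6 kcal/mol at ωB97M-V/def2-TZVP. How far does each move from the method that supplied the geometries? For the same functional, set against B3LYP-D3(BJ)/def2-SVP, B3LYP-D3(BJ)/def2-TZVP//B3LYP-D3(BJ)/def2-SVP raises the barrier, counted from the separated molecules, by 2.9 kcal/mol, both in electronic energy in the gas phase. With another functional, set against B3LYP-D3(BJ)/def2-SVP, ωB97X-D/def2-TZVP//B3LYP-D3(BJ)/def2-SVP raises the barrier, counted from the separated molecules, by 6.4 kcal/mol, both in electronic energy in the gas phase.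

What remains to be asked is the medium. On the toluene side, going from the gas phase to a conductor-like polarizable continuum model of toluene at B3LYP-D3(BJ)/def2-SVP, in electronic energy, moves the barrier, counted from the separated molecules, by 0.3 kcal/mol, which counts as about the same. For acetonitrile, going from the gas phase to a conductor-like polarizable continuum model of acetonitrile at B3LYP-D3(BJ)/def2-SVP, in electronic energy, moves the barrier, counted from the separated molecules, by 0.6 kcal/mol, which counts as about the same.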